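`Cl[B:1](Cl)[CH2:6]/[CH:8]=[CH:3]/Cc1ccccc1>>Cl[B:1](Cl)[C@H:3](Cc1ccccc1)[CH:8]=[CH2:6]`

`N#CC/[CH:3]=[CH:8]/[CH2:6][B:1](Cl)Cl>>N#CC[C@H:3]([CH:8]=[CH2:6])[B:1](Cl)Cl`

Each of the two reactions drawn here, read from left to right, is a 1,3-borotropic shift of an allylboron compound.

Both the benzyl member and the cyanomethyl member start from the same frame: a boron atom, B1, with two chlorines, attached to the methylene carbon C6. C6 is joined to C8, and C8 is double-bonded to C3, so the boron sits at one end of a three-carbon chain. In both reactions, the boron changes carbons in one drawn step: the B1-C3 bond forms and the B1-C6 bond breaks. In the same step, C8-C3 drops to a single bond and C6-C8 rises to a double bond.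

The one group that differs stands on C3, an atom that takes on a new bond. In the benzyl member, that group is a methylene carrying a phenyl ring of six carbons. In the cyanomethyl member, it is a methylene carrying a cyano group. The methylene attached to C3 is common to both, and the change lies one atom beyond it.

Each product has B1 on C3, beside a terminal vinyl unit made of C8 and C6. C3 then bears four different substituents: boron, hydrogen, the varied group and the vinyl unit. It is drawn with one defined configuration, and B1 keeps both chlorines.

One set of geometries, from B3LYP-D3(BJ)/def2-SVP, serves both kinds of energy, and the harmonic frequencies come from there too; the zero of both barriers is the reactant at its lowest located minimum; the numbers compared are barriers at B3LYP-D3(BJ)/def2-SVP in the gas phase; two barriers that lie 1.0 kcal/mol or less apart count as too close to call; zero-point-corrected means that the zero-point energy of the harmonic vibrations is added to the electronic energy.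

In electronic energy the calculation gives 23.6 kcal/mol for the benzyl member and 24.7 kcal/mol for the cyanomethyl member; the benzyl member's is the lower by 1.1 kcal/mol.

The benzyl member comes to a barrier of 23.3 kcal/mol in the zero-point-corrected energy, the cyanomethyl member to one of 24.7 kcal/mol: the two lie 1.4 kcal/mol apart, and the benzyl member has the lower barrier.

With the change of the kind of energy the benzyl member's barrier moves by -0.3 kcal/mol and the cyanomethyl member's by 0.0 kcal/mol; the cyanomethyl member's barrier less the benzyl member's makes a gap of +1.1 kcal/mol before the change and of +1.4 kcal/mol after, a move of 0.3 kcal/mol.

Among 130 counted pairs that 95 reactions of the class form, 0.5 kcal/mol is the median size of a barrier's move and 0.3 kcal/mol that of a gap's; eight of ten gaps move by 0.6 kcal/mol or less; the order that is called in electronic energy, in 88 pairs, stands in the zero-point-corrected energy in 72, is turned round in none and is too close to call in 16; the count takes in this pair too.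

Turning to a further pair of the class, take the gap in electronic energy as the estimate of the gap in the zero-point-corrected energy, usually to within 0.6 kcal/mol; a barrier by itself moves by 0.5 kcal/mol in the median, more than a gap (0.3 kcal/mol) but less than twice as far; none of these numbers says how accurate the harmonic treatment is.

Here the gap moves by 0.3 kcal/mol, which is within the allowance of 0.6 kcal/mol; the pair's order holds: the benzyl member has the lower barrier in electronic energy and in the zero-point-corrected energy.

How often such an estimate holds was counted on some computed cases of the class; for further cases it may hold less often.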